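`C[SiH:6](C)[C@H:7]1[CH:9]=[CH:5][CH:2]=[C:3]1Cl`

A dimethylsilyl group and a hydrogen sit on C7, and a chlorine atom sits on its ring neighbour C3, in the step `C[SiH:6](C)[C@H:7]1[CH:9]=[CH:5][CH:2]=[C:3]1Cl>>C[SiH:6](C)[C@@:3]1(Cl)[CH:7]=[CH:9][CH:5]=[CH:2]1`. The five ring atoms run C7, C9, C5, C2, C3 and back to C7, and this sequence is the same on both sides of the arrow. In the reactant, C7 is the one ring carbon with four single bonds, and the two ring double bonds lie between C3 and C2 and between C5 and C9. Silicon carries two methyl groups and a hydrogen on both sides, and the only thing that differs at silicon is its fourth partner: C7 in the reactant, C3 in the product. The two structures are therefore isomers, and neither bears a formal charge. The silyl group has travelled by one ring position, from the carbon bearing hydrogen to the adjacent carbon bearing chlorine. C3 now has four single bonds, to silicon, chlorine, C2 and C7. C7 retains its hydrogen and has joined the unsaturated part of the ring, so that all four of the ring carbons other than C3 carry one hydrogen each. The ring still holds two double bonds, but each has shifted to a new pair of atoms: one now joins C7 to C9, the other joins C2 to C5. One bond to silicon is exchanged for another, and no atom leaves the molecule. How high is the barrier for this shift?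

Energies are electronic, at B3LYP-D3(BJ)/def2-SVP; the barrier is counted from the minimum at the reactant end of the path; each number in a solvent rests on single points at the gas-phase geometries and is set against the gas phase; 0.5 kcal/mol or less counts as about the same. For the migration of the dimethylsilyl group, the calculation finds a barrier of 17.7 kcal/mol in the gas phase. In the conductor-like model acetonitrile leaves the barrier unchanged to the tenth of a kcal/mol and toluene leaves it unchanged to the tenth of a kcal/mol: both count as about the same as in the gas phase. In SMD acetonitrile lowers the barrier by 0.2 kcal/mol and toluene lowers it by 0.2 kcal/mol: both count as about the same as in the gas phase. Which of the two continuum models is used, the conductor-like one or SMD, moves the barrier by no more than 0.5 kcal/mol for either solvent. By charge is meant the IAO charge. The labelled atoms are silicon Si6 and the ring carbons C7, C9, C5, C2 and C3: Si6-C3 forms, Si6-C7 breaks, C7-C9 and C2-C5 each rise to a double bond, and C3-C2 and C5-C9 each drop to a single bond. At the transition state the labelled atoms bear about as much charge, signs aside, as at the reactant end of the path. Take 100 steps computed alike whose labelled atoms bear about as much charge, signs aside, at the transition state: acetonitrile in the conductor-like model lowers the barrier in 48 of them, leaves it about the same in 35 and raises it in 17; this step is among the 35 with about the same barrier; in SMD acetonitrile leaves this step's barrier about the same.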